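`CC(=O)/[CH:5]=[N+:9](\C)[CH2-:2].COB(OC)[C:7]#[CH:1]>>COB(OC)[C:7]1=[CH:1][C@@H:5](C(C)=O)[N:9](C)[CH2:2]1`

`C/[N+:9]([CH2-:2])=[CH:5]\[C:10](C)=[O:6].FC(F)(F)[C:7]#[CH:1]>>C[N:9]1[CH2:2][C:7](C(F)(F)F)=[CH:1][C@@H:5]1[C:10](C)=[O:6]`

One class holds both reactions shown: taken from left to right as drawn, either one is a 1,3-dipolar cycloaddition of an azomethine ylide to an alkyne.

The same azomethine ylide stands on the left-hand side of the dimethoxyboryl member and of the trifluoromethyl member: a methylene end at C2, then N9 with its methyl group, then C5 with its acetyl group. Beside it stands a terminal alkyne, with hydrogen on C1 and the changed group on C7. In the dimethoxyboryl member, C7 carries a boron with two methoxy groups; in the trifluoromethyl member, it carries a carbon with three fluorines. The right-hand side of each reaction is one neutral molecule, with a five-membered ring of N9, C2, C7, C1 and C5. That side has two bonds that the left-hand side has not: C5-C1 and C2-C7. No two bonded atoms have come apart; what is gone is one bond from each of two multiple bonds. C1-C7, triple on the left, is a double bond in the ring, and the carbon-nitrogen double bond of the ylide is a single bond there. The formal charges on N9 and C2 are gone as well. The one group changed between the members sits on C7, an atom whose bonds change. On the left, C7 is an alkyne carbon; on the right, it is a ring carbon bonded to C2 and double-bonded to C1.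

For both members the reaction energy is taken between the separate, relaxed molecules of the two sides, right-hand side less left-hand side; lower means further towards the negative; at 1.0 kcal/mol or less apart, two reaction energies are too close to call; the same structures, those optimised in the gas phase, are used in both media; only the medium changes; the reaction energies stay electronic and at B3LYP-D3(BJ)/def2-SVP.

In the gas phase the dimethoxyboryl member shows a reaction energy of -65.9 kcal/mol, the trifluoromethyl member one of -78.5 kcal/mol; the two differ by 12.6 kcal/mol, with the trifluoromethyl member the lower.

In a conductor-like polarizable continuum model of acetonitrile the reaction energy of the dimethoxyboryl member is -60.8 kcal/mol and that of the trifluoromethyl member -74.5 kcal/mol: a difference of 13.7 kcal/mol, and the trifluoromethyl member lies lower.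

On paper, the trifluoromethyl member's reaction forwards and the dimethoxyboryl member's backwards add up to an exchange, whose energy is the trifluoromethyl member's reaction energy less the dimethoxyboryl member's.

The shifts from the gas phase to the conductor-like model of acetonitrile are +5.1 kcal/mol (the dimethoxyboryl member) and +4.0 kcal/mol (the trifluoromethyl member); that takes the difference from -12.6 kcal/mol to -13.7 kcal/mol: a change of 1.1 kcal/mol.

The count for this class covers 545 pairs built from 374 reactions: signs aside, the median is 4.2 kcal/mol for a reaction energy's shift and 0.8 kcal/mol for a difference's change, and 1.5 kcal/mol bounds the change in eight pairs out of ten; 468 pairs can be ranked in the gas phase, and in the conductor-like model of acetonitrile the ranking is unchanged in 444, reversed in none and lost, as too close, in 24; this pair was itself counted.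

Looking ahead to the next pair of this class, the difference in the gas phase serves as the estimate in the conductor-like model of acetonitrile, to within 1.5 kcal/mol eight times out of ten; of the 468 ranked pairs the ranking survives in 444; for a single reaction energy the median shift is 4.2 kcal/mol, two times the difference's 0.8 kcal/mol or more; what is measured is the change of medium, not the error of the continuum model.

For this pair the rule is off by 1.1 kcal/mol, a miss within the 1.5 kcal/mol that covers eight pairs in ten; the ranking is the same both times: the trifluoromethyl member lies lower in the gas phase and in the conductor-like model of acetonitrile.

How often such an estimate holds was counted on some computed cases of the class; for further cases it may hold less often.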